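`C/[N:5]=[N+:3](\C)[N-:2]c1ccc(Br)cc1.[CH:1]#[CH:9]`

Five atoms make up the ring in which the bonds change at the saddle point: N5, N3, N2, C9 and C1. As drawn, the step reads `C/[N:5]=[N+:3](\C)[N-:2]c1ccc(Br)cc1.[CH:1]#[CH:9]>>C[N:5]1[N:3](C)[N:2](c2ccc(Br)cc2)[CH:9]=[CH:1]1`. As drawn, from left to right, this step is a 1,3-dipolar cycloaddition of an azimine to an alkyne.

The azimine is a chain of three nitrogen atoms, N5, N3 and N2. N5 stands at one end, carries a methyl group and is double-bonded to the central N3. N3 carries the second methyl group and the formal positive charge. N2 stands at the other end and carries the formal negative charge and a phenyl ring with bromine at the para position. The alkyne has no substituent: C1 and C9 are joined by a triple bond, and each carries one hydrogen.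

Two bonds form, each between an end of the nitrogen chain and a carbon of the alkyne. N5-C1 is one new bond and N2-C9 is the other. N5-N3 drops to a single bond. C1-C9 drops to a double bond. No bond is drawn as broken, and every atom of both molecules stays in the one product.

New in the product is a five-membered ring of three adjacent nitrogen atoms and two carbon atoms, with no formal charge on any atom. In it, N5 and N3 each bear a methyl group, N2 bears the bromophenyl ring, and C1 and C9 each bear one hydrogen and share the double bond.

Counted from the separated molecules; in this class two molecules meet at the saddle point; all at B3LYP-D3(BJ)/def2-SVP in the gas phase, the geometries and harmonic frequencies too. Added here is the change in zero-point energy, the energy that a molecule's vibrations keep even at absolute zero. A correction of +1.0 kcal/mol leads from 12.9 kcal/mol in electronic energy to 13.9 kcal/mol with zero-point energy. 338 reactions of the class are counted: their median correction is +1.0 kcal/mol, and four of five run from +0.7 kcal/mol to +1.3 kcal/mol. Adding 1.0 kcal/mol to the electronic barrier of each of these reactions gave the one with zero-point energy to within 0.3 kcal/mol in at least four cases in five: the margin to keep. Here: 13.9 kcal/mol by the sum, 13.9 kcal/mol by the calculation: 0.0 kcal/mol apart, inside the margin.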